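The bonds to make and break carry their atom labels in `C[C:8]#[CH:3].FC(F)(F)c1ccc([S:4][OH:5])cc1>>C[C:8](=[CH2:3])[S@:4](c1ccc(C(F)(F)F)cc1)=[O:5]`. The step drawn here, read from left to right, is a syn addition of a sulfenic acid to an alkyne over five centres, giving the vinyl sulfoxide. Two bonds form, C3-H5 and C8-S4, and one breaks, O5-H5. The alkyne is propyne, a chain of three carbons: C3 is the terminal alkyne carbon and carries one hydrogen, while C8 is the internal alkyne carbon and carries the methyl group. In the sulfenic acid, S4 has two neighbours, a ring carbon of the aryl group and O5, and O5 has H5 as its other neighbour. The aryl group is a six-membered benzene ring with a trifluoromethyl group para to S4. H5 passes from O5 to C3, and C3 ends up as a methylene end with two hydrogens. S4 joins C8, the carbon with the methyl group, and C8 then has three neighbours: the methyl carbon, S4 and C3. C3-C8 is drawn triple in the alkyne and double in the product. In the product, S4 has three neighbours: C8, the aryl ring carbon and O5. Its link to O5 is drawn double, where the acid has it single, and O5 keeps sulfur as its only neighbour. The three groups on S4 all differ, and the drawing fixes one configuration at sulfur. One level serves throughout, B3LYP-D3(BJ)/def2-SVP, and the energies are electronic; every barrier is taken from the separated molecules; every structure stays as optimised in the gas phase; a solvent model changes the energy alone. This step has a barrier of 7.3 kcal/mol in the gas phase and one of 10.5 kcal/mol in a conductor-like polarizable continuum model of acetonitrile; that makes a shift of +3.2 kcal/mol. In the class as counted, 338 steps, a median shift of +3.0 kcal/mol is found, and a span of +2.3 kcal/mol to +3.7 kcal/mol for eight of ten; this step, itself counted, lies within that span. Turning to a further step of this class, the class's rule gives that step's barrier in the conductor-like model of acetonitrile as the one in the gas phase plus 3.0 kcal/mol; the margin that goes with the estimate is 0.7 kcal/mol, the farthest that the span runs from its median; what the margin covers is the shift's spread among the counted steps, not a model's error. Taking this step as the case, 7.3 kcal/mol plus 3.0 kcal/mol is 10.3 kcal/mol, beside 10.5 kcal/mol computed in the conductor-like model of acetonitrile, and that leaves 0.2 kcal/mol, inside the margin; without the 3.0 kcal/mol of the rule the gap is 3.2 kcal/mol.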